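What sits at the reacting atoms? Read it off the drawing, and keep your eye on the labels: `COC[C:7](COC)=[S+:5][O-:9].C[C:1]#[CH:2]>>COC[C:7]1(COC)[S:5][O:9][CH:2]=[C:1]1C`. As drawn, from left to right, this step is a 1,3-dipolar cycloaddition of a sulfine (a thiocarbonyl oxide) to an alkyne.

Take the left side. In `COC[C:7](COC)=[S+:5][O-:9]` you see C7 carrying two methoxymethyl groups, each attached by its methylene carbon. C7 has a double bond to S5, and S5, with its formal positive charge, is bonded to O9, which has the formal negative charge. And the partner? `[CH:2]#[C:1]C` is propyne: C1 and C2 share a triple bond, C1 bears a methyl group, and C2, the terminal carbon, bears one hydrogen.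

Now the right side, where you have one molecule, `COC[C:7]1(COC)[S:5][O:9][CH:2]=[C:1]1C`. Which bonds are new? Two bonds form: C7-C1 and O9-C2. That gives you a ring of five atoms, running C7, S5, O9, C2, C1 and back to C7. S5 and O9 carry no formal charge there. And the old multiple bonds? C7-S5 drops to a single bond, and C1-C2, triple on the left, is a double bond on the right.

A reaction energy is the difference between the separate, relaxed molecules of the two sides; the geometries come from B3LYP-D3(BJ)/def2-SVP and stay the same at both levels; electronic energies in the gas phase are used throughout. From B3LYP-D3(BJ)/def2-SVP to B3LYP-D3(BJ)/def2-TZVP this step's reaction energy goes from -63.6 kcal/mol to -44.6 kcal/mol; that is a shift of +19.0 kcal/mol. In this class, with 679 steps counted, shifts run from +17.7 kcal/mol to +20.7 kcal/mol in eight cases of ten, with a median of +19.0 kcal/mol; this step is among those counted and lies inside that span. Given a further step of the class, the reaction energy at B3LYP-D3(BJ)/def2-TZVP is estimated as the one at B3LYP-D3(BJ)/def2-SVP plus 19.0 kcal/mol, give or take 1.7 kcal/mol (how far the span above reaches from its median); such a margin covers the move from one level to the other and says nothing of the error left at the second. Worked on this step, -63.6 kcal/mol plus 19.0 kcal/mol makes -44.6 kcal/mol: the value at B3LYP-D3(BJ)/def2-TZVP, to the tenth.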